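`C(c1csc2n1c([C@H:5](O)[CH:7]1[CH2:2][CH2:3][CH2:4][CH2:6][CH2:1]1)cn2)#CC1CC1`

We start with the neighbours. A carbinol carbon, C5, carries a hydroxyl group, a hydrogen and a fused pair of aromatic rings built from carbon, nitrogen and sulfur, with a nitrogen shared at the fusion. From that fused pair an alkyne runs outward and ends in a cyclopropyl group. Let us put the whole molecule on the board: `C(c1csc2n1c([C@H:5](O)[CH:7]1[CH2:2][CH2:3][CH2:4][CH2:6][CH2:1]1)cn2)#CC1CC1`. The atoms we follow are C7-C2-C3-C4-C6-C1, and a bond from C1 back to C7 closes them into a saturated ring. C7 is the only ring carbon with a substituent, C5, while every other ring carbon is a methylene, and C4 sits across the ring from C7. The motion is a cyclohexane ring passing out of its chair. All the bonds stay in place, and the configuration at C5 stays as drawn, leaving the ring carbons as the atoms we watch. The origin of the coordinates and energies is a neural network potential named OrbMol v2. Now we write on the board what the drawing leaves open. Which way does C5 point from C7 in the chair? Is that chair the lower of the available forms? What shape does the ring take at the second minimum? How much does the pucker change along the path? What does the climb cost, and how much energy does the ring keep at the end? We take these in turn. In the chair, C5 on C7 is axial. The path starts from this chair, which need not be the lower one. The two minima are a chair and a twist-boat. The potential stands in for ωB97M-V with def2-TZVPD. In the chair the total pucker of the ring is 0.54 Å, at the top 0.58 Å, in the twist-boat 0.79 Å. Values are gas-phase electronic energy, counted from the first minimum. Starting from the chair, the ring makes a climb of 7.3 kcal/mol to the saddle point. The barrier is that of a single starting conformer. The second minimum sits 2.2 kcal/mol above the first, and from the twist-boat the ring faces a barrier of 5.1 kcal/mol for the way back. The other chair lies beyond this step and was not computed.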